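`CC(=O)[CH:9]=[N+:4]=[N-:2].C/[CH:8]=[CH:3]/C=O`

Let us draw the ring in which everything happens: C9, N4, N2, C8 and C3, five atoms, three from one molecule and two from the other. To fix the names, partner A is `CC(=O)[CH:9]=[N+:4]=[N-:2]`, which bears N2, N4 and C9, and partner B is `C/[CH:8]=[CH:3]/C=O`, which bears C3 and C8. The labelled equation on the board is `CC(=O)[CH:9]=[N+:4]=[N-:2].C/[CH:8]=[CH:3]/C=O>>CC(=O)[C@@H:9]1[N:4]=[N:2][C@H:8](C)[C@H:3]1C=O`.

What has to happen? Two bonds form: C9-C3 closes on one side of the ring and N2-C8 closes on the other. The C3-C8 double bond drops to a single bond, and C9-N4 drops to a single bond as well. The product keeps a nitrogen-nitrogen double bond inside its ring.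

Now the neighbours. C9 carries an acetyl group. C3 carries the formyl group, and C8 carries a methyl group. In the product the acetyl-bearing carbon is therefore bonded to the formyl-bearing carbon, while the terminal nitrogen is bonded to the methyl-bearing carbon. That leaves us with questions. How close have the two ends come at the saddle point? How far has each new bond developed there? What does it cost to bend each partner into shape? And how high is the climb?

We take the distances to begin with. The optimised saddle point shows 2.23 Å for C9-C3 and 2.03 Å for N2-C8 at the transition state. For scale, the finished ring has C9-C3 at 1.53 Å at the product end of the path and N2-C8 at 1.49 Å.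

Distances between unlike atom pairs are awkward to set side by side, so we turn to bond orders; the charges are IAO charges and the bond orders are of Wiberg's kind, in the IAO basis, at B3LYP-D3(BJ)/def2-SVP. On that scale, the bond order of C9-C3 at the transition state, 0.34, is smaller than that of N2-C8, 0.44. As shares of the whole change, C9-C3 stands at 35% of its change in bond order at the transition state, and N2-C8 stands at 45% of its change in bond order. What about the old bonds? We find a bond order of 1.39 for C3-C8 and a bond order of 1.26 for C9-N4. As for the course of the path, the path has a single stage, and the transition state is central.

Next the energies, and a convention for them: unless something else is named, an energy here is an electronic energy at ωB97M-V/def2-TZVP on geometries from B3LYP-D3(BJ)/def2-SVP in the gas phase, and a barrier is counted from the complex of the two partners. What does the bending cost? In the calculation, the electronic distortion energy of partner A at B3LYP-D3(BJ)/def2-SVP in the gas phase, 26.9 kcal/mol, is larger than that of partner B, 10.6 kcal/mol. Against that cost stands an electronic interaction energy of -23.9 kcal/mol between the two distorted partners at the transition state at B3LYP-D3(BJ)/def2-SVP in the gas phase.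

How high is the climb from the complex? The computed answer is a barrier of 24.8 kcal/mol in electronic energy above the complex of the two partners at ωB97M-V/def2-TZVP//B3LYP-D3(BJ)/def2-SVP in the gas phase. And where does the step end? At the ring, with a reaction energy of -20.3 kcal/mol in electronic energy between the minima at the two ends of the path at ωB97M-V/def2-TZVP//B3LYP-D3(BJ)/def2-SVP in the gas phase.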